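`COC(=O)[C@H:6]1[CH2:7][C:3](=O)[O:8]1>>COC(=O)[CH:6]=[CH2:7].O=[C:3]=[O:8]`

`O=[C:3]1[CH2:7][C@H:6](c2ccc(Br)cc2)[O:8]1>>O=[C:3]=[O:8].Brc1ccc([CH:6]=[CH2:7])cc1`

As drawn, from left to right, either reaction is a loss of carbon dioxide from a beta-lactone ([2+2] cycloreversion to an alkene).

Only the group on C6 differs between the two structures: the methoxycarbonyl member carries a methyl ester there, and the 4-bromophenyl member carries a benzene ring with bromine para to the point of attachment. The rest of the two molecules is the same. Each starting material is a four-membered ring of three carbons and one oxygen, with a carbonyl group in the ring. Walk round that ring and you meet C3, the carbonyl carbon; C7, a methylene; C6, the carbon with one hydrogen and the varied group; and O8, the ring oxygen, bonded to C3. In both reactions two ring bonds break: C7-C3 and C6-O8. The other two ring bonds stay: C7-C6 rises to a double bond, the alkene, and O8-C3 rises to a double bond of carbon dioxide. The varied group sits directly on C6, which gives up its bond to O8 and ends up as an alkene carbon. The group itself keeps all its own bonds as drawn. Both reactions give carbon dioxide, alongside methyl acrylate from the methoxycarbonyl member and a styrene with bromine para to the alkene from the 4-bromophenyl member.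

The two barriers have one kind of zero: the reactant at its lowest located minimum; no lower barrier is named where the two lie within 1.0 kcal/mol; the level B3LYP-D3(BJ)/def2-SVP and the gas phase hold for every barrier here; one set of geometries, from B3LYP-D3(BJ)/def2-SVP, serves both kinds of energy, and the harmonic frequencies come from there too; a free energy here means 298.15 K and an ideal gas at 1 atm for every molecule.

In electronic energy one finds a barrier of 39.0 kcal/mol for the methoxycarbonyl member and of 32.0 kcal/mol for the 4-bromophenyl member; the 4-bromophenyl member's is the lower by 7.0 kcal/mol.

In free energy, the methoxycarbonyl member has a barrier of 36.1 kcal/mol and the 4-bromophenyl member one of 29.1 kcal/mol; between the two lies a gap of 7.0 kcal/mol, the 4-bromophenyl member being the lower.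

The change from electronic energy to free energy moves the methoxycarbonyl member's barrier by -2.9 kcal/mol and the 4-bromophenyl member's by -2.9 kcal/mol: taken as the 4-bromophenyl member's barrier less the methoxycarbonyl member's, the gap is -7.0 kcal/mol before the change and after, no move to the tenth.

For the 196 pairs counted in this class, which 106 reactions make up, the same change of the kind of energy moves a barrier by 3.1 kcal/mol in the median and a pair's gap by 0.3 kcal/mol, sizes without sign; eight of ten gaps move by 0.7 kcal/mol or less; counted over the 151 pairs whose gap is called in electronic energy: the same order in free energy in 142, the other order in none, too close to call in 9; this pair is among those counted.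

Should a further pair of this class come up, carry the gap over from electronic energy to free energy unchanged and allow 0.7 kcal/mol, which covers eight cases of ten; a barrier by itself moves by 3.1 kcal/mol in the median, at least twice as far as a gap (0.3 kcal/mol); the 0.7 kcal/mol comes from the spread of the gaps' moves and holds nothing of the error of the harmonic treatment.

The gap of this pair moves by 0.0 kcal/mol, which lies within the 0.7 kcal/mol of eight in ten; the pair's order holds: the 4-bromophenyl member has the lower barrier in electronic energy and in free energy.

How often such an estimate holds was counted on some computed cases of the class; for further cases it may hold less often.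

On the same geometries the more reliable ωB97M-V/def2-TZVP gives electronic barriers of 44.8 kcal/mol for the methoxycarbonyl member and 39.2 kcal/mol for the 4-bromophenyl member.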